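`C/[CH:3]=[CH:1]/COC/[CH:8]=[CH:9]/[CH:2]=[CH2:4]`

Which bonds change when this chain closes, and what sits at its reacting atoms?

C3 carries a methyl group, C1 and C8 each carry a methylene group of the ether link, C2 and C9 carry hydrogen alone, and C4 is a methylene end, as the drawing shows: `C/[CH:3]=[CH:1]/COC/[CH:8]=[CH:9]/[CH:2]=[CH2:4]>>C[C@H:3]1[CH2:4][CH:2]=[CH:9][C@H:8]2COC[C@@H:1]21`.

The step drawn here, read from left to right, is an intramolecular Diels-Alder reaction.

The left side is one open-chain molecule, an ether whose oxygen joins two methylene groups. One arm of the ether holds the double bond C3-C1. The other arm holds the diene: the double bonds C9-C8 and C4-C2, linked by the single bond C2-C9. The right side is again one molecule, now with two rings: a six-membered carbon ring that holds one double bond, fused to a five-membered ring that holds the oxygen. Two new bonds appear on that side: C4-C3 forms at the methylene end, and C8-C1 forms between the two arms and is shared by both rings. C4-C2 drops to a single bond, C9-C8 drops to a single bond, and C3-C1 drops to a single bond. C2-C9 rises to a double bond.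

Reaction energies are differences between the reactant and the product, each at its lowest located minimum; the geometries come from B3LYP-D3(BJ)/def2-SVP and stay the same at both levels; electronic energies in the gas phase are used throughout.

The reaction energy of this step is -31.5 kcal/mol at B3LYP-D3(BJ)/def2-SVP, -25.9 kcal/mol at B3LYP-D3(BJ)/def2-TZVP: a shift of +5.6 kcal/mol.

In this class, with 360 steps counted, the shift has its median at +6.1 kcal/mol; +5.0 kcal/mol to +7.9 kcal/mol holds eight of ten; this step, one of those counted, lies inside that span.

For a further step in this class, the estimate of the reaction energy at B3LYP-D3(BJ)/def2-TZVP is the value at B3LYP-D3(BJ)/def2-SVP plus 6.1 kcal/mol, give or take 1.8 kcal/mol, as far as that span reaches from the median; the margin is on the shift between the two levels alone, not on how accurate either level is.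

Applied to this step, the rule turns -31.5 kcal/mol into -25.4 kcal/mol (plus 6.1 kcal/mol); the value computed at B3LYP-D3(BJ)/def2-TZVP is -25.9 kcal/mol; the two values lie 0.5 kcal/mol apart, inside the margin. This step's reaction energy is better taken from ωB97M-V/def2-TZVP, which on the same geometries gives -35.5 kcal/mol.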